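`N#C[C:5]([CH:7]=[CH2:6])=[CH2:8].N#C[C:1]#[CH:3]`

Student: Which bonds have to change when these two cyano compounds react, and how much should I allow for the barrier of a step like this?

Tutor: Two new carbon-carbon bonds have to be made, C6-C3 and C8-C1, in the reaction drawn as `N#C[C:5]([CH:7]=[CH2:6])=[CH2:8].N#C[C:1]#[CH:3]>>N#C[C:5]1=[CH:7][CH2:6][CH:3]=[C:1](C#N)[CH2:8]1`. As drawn, from left to right, this step is a Diels-Alder reaction with an alkyne as the dienophile. The diene, `[CH2:6]=[CH:7][C:5](=[CH2:8])C#N`, is a chain of four carbons with double bonds C5-C8 and C6-C7, joined through C7-C5. C6 and C8 are its methylene ends, C7 carries one hydrogen, and C5 carries a cyano group. The alkyne, `[CH:3]#[C:1]C#N`, has the triple bond C3-C1, with one hydrogen on C3 and a cyano group on C1. In the step, C5-C8 and C6-C7 each drop to a single bond, C7-C5 rises to a double bond, and C3-C1 drops from a triple to a double bond. The product, `N#C[C:5]1=[CH:7][CH2:6][CH:3]=[C:1](C#N)[CH2:8]1`, has a new six-membered carbon ring in which C6 and C8 are methylene groups, C3 bears one hydrogen, and C1 bears its cyano group.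

Geometries from B3LYP-D3(BJ)/def2-SVP; on them electronic energies in the gas phase, barriers from the separated molecules. This step's barrier is 14.8 kcal/mol at B3LYP-D3(BJ)/def2-SVP and 20.5 kcal/mol at ωB97M-V/def2-TZVP: it moves by +5.7 kcal/mol. In its class the 377 steps computed alike have a median move of +6.2 kcal/mol; eight of ten moves range from +4.8 kcal/mol to +8.3 kcal/mol: this step lies inside that span. For a next step of this class computed alike, add the class's median to its barrier at B3LYP-D3(BJ)/def2-SVP and allow 2.1 kcal/mol either way for the barrier at ωB97M-V/def2-TZVP: among the steps counted the allowance covered eight of ten or more. This step's own barriers, 14.8 kcal/mol at B3LYP-D3(BJ)/def2-SVP and 20.5 kcal/mol at ωB97M-V/def2-TZVP, differ by 5.7 kcal/mol; the sum with the median, 21.0 kcal/mol, is 0.5 kcal/mol off, within the allowance. This step is not among the 377 steps counted.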